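`CC(C)(C)[C:10]#[N+:3][N-:2][C:1](C)=[C:7](C)[CH3:5]`

A tert-butyl group sits on C10, one methyl group sits on C1, and two methyl groups sit on C7, one of them made up of the carbon C5 with H5 among its hydrogens, in the reaction drawn as `CC(C)(C)[C:10]#[N+:3][N-:2][C:1](C)=[C:7](C)[CH3:5]>>CC(C)(C)/[CH:10]=[N:3]/[N:2]=[C:1](/C)[C:7](C)=[CH2:5]`.

The step drawn here, read from left to right, is a [1,6] shift of hydrogen from a methyl group, cis to the dipole on the far carbon of the vinyl group, to the nitrile carbon of an N-vinyl nitrile imine, giving an azine. This shift is one of two rival steps of this nitrile imine, and this calculation does not show it to beat the other, ring closure to a 4H-pyrazole.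

The left side, `C[C:7]([CH3:5])=[C:1](C)[N-:2][N+:3]#[C:10]C(C)(C)C`, is the nitrile imine. Its C10 is triply bonded to N3, N3 bears a formal positive charge, N2 bears a formal negative charge, and N2 is bonded to C1 of the carbon-carbon double bond C7-C1. The right side, `[CH2:5]=[C:7](C)/[C:1](C)=[N:2]\[N:3]=[CH:10]\C(C)(C)C`, is the azine, and formal charges are absent from both of its nitrogen atoms. The new bond is H5-C10, and H5-C5 is lost. C10 then bears the tert-butyl group and the former H5, and N3-C10 is drawn as a double bond. C1-N2 rises to a double bond, C7-C1 drops to a single bond, and C5-C7 rises to a double bond. C5 is a methylene end with two hydrogens, and C7 bears C1 and its remaining methyl group.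

Both levels are run on one set of geometries, from B3LYP-D3(BJ)/def2-SVP; electronic energies in the gas phase are used throughout; a reaction energy is the difference between the reactant and the product, each at its lowest located minimum. The reaction energy of this step is -19.8 kcal/mol at B3LYP-D3(BJ)/def2-SVP, -21.3 kcal/mol at B3LYP-D3(BJ)/def2-TZVP, a shift of -1.5 kcal/mol. In this class, with 99 steps counted, the median shift is -1.4 kcal/mol and eight of ten fall between -1.9 kcal/mol and -0.7 kcal/mol; among those counted, this step lies inside that span. Given a further step of the class, the reaction energy at B3LYP-D3(BJ)/def2-TZVP is estimated as the one at B3LYP-D3(BJ)/def2-SVP less 1.4 kcal/mol, give or take 0.7 kcal/mol, as far as that span reaches from the median; the margin is on the shift between the two levels alone, not on how accurate either level is. Applied to this step, the rule turns -19.8 kcal/mol into -21.2 kcal/mol (less 1.4 kcal/mol), where B3LYP-D3(BJ)/def2-TZVP gives -21.3 kcal/mol; the difference, 0.1 kcal/mol, is inside the margin; the rule aside, 1.5 kcal/mol separates the value at B3LYP-D3(BJ)/def2-SVP from the value at B3LYP-D3(BJ)/def2-TZVP.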